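Only the structures and the list of bonds that change lay open to the forecaster. Every energy, length and bond order of the calculation lay out of its sight. The step as drawn is `O=c1o[cH:4][cH:8][cH:3][cH:5]1.Cc1ccc([CH:6]=[CH2:2])cc1>>Cc1ccc([C@H:6]2[C@@H:5]3C(=O)O[C@@H:4]([CH:8]=[CH:3]3)[CH2:2]2)cc1`. The step drawn here, read from left to right, is a Diels-Alder reaction of a 2-pyrone with an alkene. Partner A is `O=c1[cH:5][cH:3][cH:8][cH:4]o1`, which bears C3, C4, C5 and C8, and partner B is `[CH2:2]=[CH:6]c1ccc(C)cc1`, which bears C2 and C6.

In partner A, C5 is bonded to the carbonyl carbon and C4 to the ring oxygen, and C8 and C3 link C4 to C5. In partner B, C6 carries the methyl-substituted benzene ring and C2 is a methylene end. Two bonds form, C5-C6 and C4-C2, so the carbonyl carbon and the ring oxygen end up as a bridge between C5 and C4. C3-C8 rises to a double bond, while C5-C3, C8-C4 and C6-C2 each drop to a single bond.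

From these structures the forecaster reasoned that the ring oxygen would raise the electron density at C4 and that the carbonyl group would deplete C5, which is probably mistaken, as in such a pyrone C4 is the electron-poor end of the diene and C5 the richer one. The forecaster assumed that partner B would be electron-rich and would have its largest orbital coefficient at the unsubstituted end, C2. C4-C2 should therefore be the more advanced bond at the transition state. The forecaster expected C5-C6 to lag, with the aryl group on C6 stabilising the developing charge. Both bonds were expected to form in one event, but unevenly. The forecaster guessed a separate length for each forming bond, with C4-C2 the shorter of the two. Partner A should lose some of its stabilisation in the step, and partner B should be only weakly activated. The forecaster thought that the entropic penalty of organising the two partners would also enter the barrier. The forecaster judged the transition state early, since the shorter forming bond would still be well above its product length and the longer one would hardly be engaged.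

For the energies, the level is ωB97M-V/def2-TZVP//B3LYP-D3(BJ)/def2-SVP in the gas phase and the energies are given in free energy (low modes after Grimme, 1 M), unless something else is named; a barrier is counted from the complex of the two partners. The cost of reaching the saddle point can be split into the distortion of each partner and the interaction between them. The 22.6 kcal/mol of electronic energy to distort partner A, the 10.5 kcal/mol of electronic energy to distort partner B and the electronic interaction energy of -19.8 kcal/mol between them add up to the barrier of 13.3 kcal/mol in electronic energy above the separated molecules at B3LYP-D3(BJ)/def2-SVP in the gas phase. The step has to clear a barrier in free energy (low modes after Grimme, 1 M) above the complex of the two partners at ωB97M-V/def2-TZVP//B3LYP-D3(BJ)/def2-SVP in the gas phase that comes to 26.6 kcal/mol. The blind forecast of 25.0 kcal/mol for the barrier in free energy (low modes after Grimme, 1 M) above the complex of the two partners at ωB97M-V/def2-TZVP//B3LYP-D3(BJ)/def2-SVP in the gas phase was 1.6 kcal/mol too low, which counts as a hit. Beyond the saddle point lies the product, and the step as a whole comes with a -16.5 kcal/mol reaction energy in free energy (low modes after Grimme, 1 M) between the minima at the two ends of the path at ωB97M-V/def2-TZVP//B3LYP-D3(BJ)/def2-SVP in the gas phase.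

Then the geometry of the saddle point, starting with the bond at the aryl-bearing carbon. The optimised structure has C5-C6 measuring 2.51 Å at the transition state. The forecast of 2.60 Å for C5-C6 was 0.09 Å too long, which counts as a hit. For the other new bond, the same structure has C4-C2 measuring 1.98 Å. The forecast of 2.20 Å for C4-C2 was 0.22 Å too long. The path ends with C5-C6 measuring 1.58 Å at the product end of the path and C4-C2 measuring 1.54 Å.

The bonds can also be followed by their orders. Bond orders are Wiberg bond orders in the IAO basis and charges are IAO charges, at B3LYP-D3(BJ)/def2-SVP. The two new bonds stand at a C5-C6 bond order of 0.25 at the transition state and a C4-C2 bond order of 0.51. The ring of partner A carries a C3-C8 bond order of 1.48, a C5-C3 bond order of 1.41 and a C8-C4 bond order of 1.29. The alkene of partner B keeps a C6-C2 bond order of 1.41. Along the path the bonds change in one stage.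

For the frontier orbitals, the gap from the HOMO of partner B to the LUMO of partner A at B3LYP-D3(BJ)/def2-SVP, 4.2 eV, is smaller than the gap from the HOMO of partner A to the LUMO of partner B at B3LYP-D3(BJ)/def2-SVP, 5.7 eV. Partner A has taken up 0.08 e of charge at the transition state, and partner B has given up 0.08 e of charge at the transition state.

What remains is the position of the saddle point on the path. C5-C6 has covered 27% of the way to its product bond order at the transition state, and C4-C2 has covered 52% of the way to its product bond order. The two forming bonds have made 39% of their change in bond order on average. The blind forecast that the transition state would be early holds: the saddle point is early.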